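`[H]/[N:6]=[CH:3]\N.O[C:4]1([OH:8])C[CH2:9]1`

The bonds of this step change within a ring of six reacting atoms at the saddle point, C3, N6, H8, O8, C4 and C9, in the reaction drawn as `[H]/[N:6]=[CH:3]\N.O[C:4]1([OH:8])C[CH2:9]1>>N[CH:3]([NH2:6])[CH2:9]C[C:4](O)=[O:8]`. A carbon-carbon bond forms, a hydrogen-nitrogen bond forms, a carbon-carbon bond breaks, a hydrogen-oxygen bond breaks, a carbon-oxygen single bond becomes a double bond and a carbon-nitrogen double bond becomes a single bond: this pattern the step shares with the other members of its class, steps that start from two molecules, all from a public data set, all recomputed at one level. For the class it counts which bonds change and which of them share an atom, nothing else in the molecules; no member has more than 10 non-hydrogen atoms.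

The molecule that holds C3 is formamidine: C3 bears one hydrogen and an amino group and is double-bonded to N6, which bears one hydrogen. The other molecule is a cyclopropane carrying two hydroxyl groups on one carbon, C4; its ring of three carbon atoms holds C4, the methylene carbon C9 and an unlabelled methylene carbon. H8 is the hydrogen of the hydroxyl group at O8. Between the two molecules, C3-C9 forms and N6-H8 forms. Within the cyclopropane, C9-C4 breaks, so the ring of three carbon atoms opens, and O8-H8 breaks. C3-N6 drops to a single bond, and C4-O8 rises to a double bond. New in the product is an open chain of four carbon atoms joined through C3-C9: C3 now bears two amino groups, one of them built on N6 with the former H8, and C4 now bears a hydroxyl group and the double-bonded O8 of a carboxylic acid group.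

In this class two molecules meet at the saddle point; its barriers here are measured from the separated molecules, at B3LYP-D3(BJ)/def2-SVP, on that level's own geometries and harmonic frequencies, each gas ideal at 1 atm, 298.15 K. The Gibbs free energy of activation is the electronic barrier plus the changes in zero-point energy and thermal enthalpy, plus the entropy term, which is minus the temperature times the change in entropy. The electronic barrier of this step, 11.2 kcal/mol, becomes 23.2 kcal/mol in free energy: the correction amounts to +12.0 kcal/mol. Two molecules become one unit at the saddle point, so free motion turns into vibration: the entropy term alone comes to +12.5 kcal/mol. Among 129 steps of this class the correction runs from +9.9 kcal/mol to +12.4 kcal/mol in four cases of five, with +11.1 kcal/mol as its median; the step told here lies inside that range. With 11.1 kcal/mol added, the electronic barrier met the barrier in free energy within 1.3 kcal/mol in at least four of five counted steps; the same serves for a further step of the class. Here: 22.3 kcal/mol by the sum, 23.2 kcal/mol by the calculation: 0.9 kcal/mol apart, inside the margin.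

How often such an estimate holds was counted on some computed cases of the class; for further cases it may hold less often.

This step's electronic barrier is better taken from ωB97M-V/def2-TZVP, which on the same geometries gives 20.4 kcal/mol.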